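I start at the reactant end of the path, where every bond is still as drawn on the left. The step as drawn is `Fc1c(F)c(F)c([N:1]=[N+:2]=[N-:6])c(F)c1F.C/[CH:9]=[CH:4]\C=O>>C[C@H:9]1[N:1](c2c(F)c(F)c(F)c(F)c2F)[N:2]=[N:6][C@H:4]1C=O`. The step drawn here, read from left to right, is a 1,3-dipolar cycloaddition of an azide to an alkene.

I read the left side now. N1 carries the ring with five fluorines. N1 is bonded to N2, and N2 is bonded to N6, which makes a chain of three nitrogens. N2 has a formal plus charge and N6 has a formal minus charge. In the other molecule, C9 carries the methyl group and C4 carries the carbonyl group. C9-C4 is the double bond. The methyl group and the carbonyl group are drawn on the same side of it.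

Now the right side. Two bonds form: N1-C9 and N6-C4. The two ends of the nitrogen chain take these new bonds. N2 takes no new partner. The drawn product holds a five-membered ring. Its ring atoms are N1, N2, N6, C4 and C9. C9-C4 drops to a single bond. N1-N2 drops to a single bond. N6-N2 is drawn double on both sides. The right side shows no formal charges. The methyl group stays on C9 and the carbonyl group stays on C4.

That settles the drawing. I fix my terms for the path. The setting, unless another is named: electronic energy, B3LYP-D3(BJ)/def2-SVP, the gas phase, with a barrier measured from the complex of the two partners. Bond orders are Wiberg bond orders in the IAO basis and charges are IAO charges.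

Where does the transition state lie? The transition state lies at 47% of the stretch of the path in which the bonds change. How high does it stand? The calculation gives a barrier of 18.6 kcal/mol above the complex of the two partners, in electronic energy at B3LYP-D3(BJ)/def2-SVP in the gas phase. Beside it stands a barrier of 21.8 kcal/mol above the complex of the two partners, in electronic energy at ωB97M-V/def2-TZVP//B3LYP-D3(BJ)/def2-SVP in the gas phase. How far have the two forming bonds come there? The two forming bonds have made 37% of their change in bond order at the transition state, on average: by that measure (under 40% early, over 60% late) it is early; where it lies on the way, in per cent of the stretch, is another measure.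

I look at N1, C9, N6 and C4 at that point. Once 47% of the stretch of the path in which the bonds change lies behind, the electronic energy at B3LYP-D3(BJ)/def2-SVP in the gas phase has come to 18.6 kcal/mol above the complex of the two partners; N1-C9 measures 2.08 Å (bond order 0.36), N6-C4 measures 2.17 Å (0.34). In the transition state the carbonyl group on C4 is s-cis, with its oxygen on the same side of its bond to C4 as the double bond C9-C4.

Then I look at N1-C9 and N6-C4 once more. Once 97% of the stretch of the path in which the bonds change lies behind, the electronic energy at B3LYP-D3(BJ)/def2-SVP in the gas phase has come to 6.0 kcal/mol below the complex of the two partners; N1-C9 measures 1.57 Å (bond order 0.88), N6-C4 measures 1.60 Å (0.90).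

At 97% of that stretch the path is not yet at its end: the energy there lies 7.6 kcal/mol above the minimum at the product end of the path. The calculation finds a reaction energy that comes to -13.6 kcal/mol between the minima at the two ends of the path, in electronic energy at B3LYP-D3(BJ)/def2-SVP in the gas phase. This step's reaction energy is better taken from ωB97M-V/def2-TZVP, which on the same geometries gives -21.8 kcal/mol.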